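Going into `C[C@@:3](c1ccccc1F)([CH2:8][CH:1]=[CH2:9])[CH:4]=[CH2:2]>>C/[C:3](c1ccccc1F)=[CH:4]\[CH2:2][CH2:9][CH:1]=[CH2:8]`, the bonds to track are C9-C2, which forms, and C8-C3, which breaks. As drawn, from left to right, this step is a Cope rearrangement.

Reading the drawing: C3 carries a methyl group, a fluorinated benzene ring, the methylene C8 and the vinyl carbon C4. C9 and C2 are the two terminal alkene carbons, and the new bond joins them. C1-C8 rises to a double bond, and so does C3-C4. C9-C1 drops to a single bond, and so does C4-C2. The methyl group and the ring stay on C3, which starts as a stereocentre with four different groups and ends as an alkene carbon.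

The saddle point and the minima on both sides were optimised at B3LYP-D3(BJ)/def2-SVP in the gas phase. At that saddle point the reacting atoms form a ring of six atoms, a boat. Every other level below is a single point on those structures.

Open questions for these notes: how high is the barrier at the geometry's own level? What does each other level give for the barrier and the reaction energy? How large is each shift?

Unless something else is named, an energy here is an electronic energy at B3LYP-D3(BJ)/def2-SVP in the gas phase and a barrier is counted from the reactant at its lowest located minimum. The geometry's own level gives the step a barrier that comes to 34.7 kcal/mol in electronic energy above the reactant at its lowest located minimum at B3LYP-D3(BJ)/def2-SVP in the gas phase. Alongside it stands a reaction energy of -5.4 kcal/mol in electronic energy between the reactant and the product, each at its lowest located minimum at B3LYP-D3(BJ)/def2-SVP in the gas phase.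

Next up is B3LYP/def2-SVP. On those geometries the step has a barrier that comes to 36.7 kcal/mol in electronic energy above the reactant at its lowest located minimum at B3LYP/def2-SVP//B3LYP-D3(BJ)/def2-SVP in the gas phase. Its partner number is a reaction energy of -9.0 kcal/mol in electronic energy between the reactant and the product, each at its lowest located minimum at B3LYP/def2-SVP//B3LYP-D3(BJ)/def2-SVP in the gas phase. Set against B3LYP-D3(BJ)/def2-SVP, B3LYP/def2-SVP//B3LYP-D3(BJ)/def2-SVP raises the barrier, counted from the reactant at its lowest located minimum, by 2.0 kcal/mol; both barriers are in electronic energy in the gas phase.

Now the basis set changes, with B3LYP-D3(BJ)/6-31G(d). Here the step has a barrier that comes to 34.9 kcal/mol in electronic energy above the reactant at its lowest located minimum at B3LYP-D3(BJ)/6-31G(d)//B3LYP-D3(BJ)/def2-SVP in the gas phase. The reactant and product are then separated by a reaction energy of -5.6 kcal/mol in electronic energy between the reactant and the product, each at its lowest located minimum at B3LYP-D3(BJ)/6-31G(d)//B3LYP-D3(BJ)/def2-SVP in the gas phase. Set against B3LYP-D3(BJ)/def2-SVP, B3LYP-D3(BJ)/6-31G(d)//B3LYP-D3(BJ)/def2-SVP moves the barrier, counted from the reactant at its lowest located minimum, by 0.2 kcal/mol: the two values count as about the same; both barriers are in electronic energy in the gas phase.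

Then a different functional name appears: PBE0-D3(BJ)/def2-SVP. On the same geometries the calculation gives a barrier that comes to 38.6 kcal/mol in electronic energy above the reactant at its lowest located minimum at PBE0-D3(BJ)/def2-SVP//B3LYP-D3(BJ)/def2-SVP in the gas phase. With it comes a reaction energy of -5.9 kcal/mol in electronic energy between the reactant and the product, each at its lowest located minimum at PBE0-D3(BJ)/def2-SVP//B3LYP-D3(BJ)/def2-SVP in the gas phase. Set against B3LYP-D3(BJ)/def2-SVP, PBE0-D3(BJ)/def2-SVP//B3LYP-D3(BJ)/def2-SVP raises the barrier, counted from the reactant at its lowest located minimum, by 3.9 kcal/mol; both barriers are in electronic energy in the gas phase.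

The remaining entry in these notes is ωB97X-D/def2-SVP. On the same structures the step has a barrier that comes to 44.6 kcal/mol in electronic energy above the reactant at its lowest located minimum at ωB97X-D/def2-SVP//B3LYP-D3(BJ)/def2-SVP in the gas phase. Beside that goes a reaction energy of -5.1 kcal/mol in electronic energy between the reactant and the product, each at its lowest located minimum at ωB97X-D/def2-SVP//B3LYP-D3(BJ)/def2-SVP in the gas phase. Set against B3LYP-D3(BJ)/def2-SVP, ωB97X-D/def2-SVP//B3LYP-D3(BJ)/def2-SVP raises the barrier, counted from the reactant at its lowest located minimum, by 9.9 kcal/mol; both barriers are in electronic energy in the gas phase.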